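Student: Which bonds have to be made and which have to be broken in `COC(=O)OC[C@:2]1([N:1](C)C)[N:7]=[N:9]1>>COC(=O)OC[C:2][N:1](C)C.[N:7]#[N:9]`?

Tutor: Two bonds have to break, C2-N7 and C2-N9. The step drawn here, read from left to right, is a loss of dinitrogen from a diazirine to a carbene. Let us read the drawing from the left. The reactant, `COC(=O)OC[C:2]1([N:1](C)C)[N:7]=[N:9]1`, is one neutral molecule built around a three-membered ring of C2, N7 and N9, and inside that ring N7 and N9 are joined by a double bond. C2 is the one carbon of the ring. N7 and N9 carry no substituents. A dimethylamino group stands on C2, bound through N1. The other group on C2 is a methylene that bears a methyl carbonate. On the right stand two molecules, and every atom on this side, as on the left, has a formal charge of zero. The first is the carbene `COC(=O)OC[C:2][N:1](C)C`, an open chain in which C2 has two bonds, and the ring is gone. The second is dinitrogen, `[N:7]#[N:9]`, which consists of N7 and N9 alone. No new bond joins two atoms that stood apart on the left, as N7 and N9 are already bonded in the ring. N7-N9 is drawn double in the ring and triple in the dinitrogen molecule.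

The geometries, the harmonic frequencies and the energies all come from one level, B3LYP-D3(BJ)/def2-SVP in the gas phase; in this class one molecule becomes two; a reaction energy here is the product side's energy less the reactant side's, taken between the separate, relaxed molecules of the two sides. The electronic reaction energy of this step, -16.1 kcal/mol, becomes -19.1 kcal/mol with zero-point energy: the correction amounts to -3.0 kcal/mol. The correction is a change in zero-point energy, the energy that every vibration keeps even at absolute zero: where one molecule splits, some of its vibrations turn into translation and rotation of the two parts, which takes from the product side's zero-point energy. Class aside, over 8,144 computed steps in which one molecule becomes two, none larger than 24 non-hydrogen atoms, around a median of -3.8 kcal/mol, four in five of the corrections lie from -5.0 kcal/mol to -2.4 kcal/mol; a step of an unknown class can go by this: take 3.8 kcal/mol off its electronic reaction energy, give or take 1.4 kcal/mol. Set apart as this class, 107 counted steps show a median correction of -4.1 kcal/mol, with -4.4 kcal/mol to -3.2 kcal/mol for four in five; this step lies over that range. To estimate the reaction energy with zero-point energy of a further step of this class, take 4.1 kcal/mol off its electronic reaction energy and allow 0.9 kcal/mol, that range's farthest reach from its median; what the margin covers is the correction's spread, not the error of a reaction energy. For this step the count of molecules alone leads to -19.9 kcal/mol, the calculation to -19.1 kcal/mol: a gap of 0.8 kcal/mol, inside the count's margin of 1.4 kcal/mol. The class's rule, worked likewise: -16.1 kcal/mol less 4.1 kcal/mol gives -20.2 kcal/mol, 1.1 kcal/mol from the computed -19.1 kcal/mol, outside the class's margin of 0.9 kcal/mol; here the coarser rule comes nearer.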